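The reactant `[NH2:4][CH:11]([NH2:8])[CH:10](N)[CH:1]=[O:9]` carries an aldehyde group, C1 doubly bonded to O9, on the carbon C10. That carbon also bears an amino group and is bonded to C11, which holds two amino groups of its own. With labels, the second channel is written `N[CH:10]([CH:1]=[O:9])[CH:11](N)[NH2:8]>>[H]/[N:8]=[CH:11]\N.N/[CH:10]=[CH:1]\[OH:9]`, and the first is written `N[CH:10]([CH:1]=[O:9])[CH:11](N)[NH2:4]>>[H]/[N:4]=[CH:11]\N.N/[CH:10]=[CH:1]/[OH:9]`.

Both channels change the same kinds of bonds. In channel 2, O9-H8 forms, N8-H8 breaks and C11-C10 breaks. In channel 1, O9-H4 forms, N4-H4 breaks and C11-C10 breaks. In each case the reacting atoms make a ring of six atoms at the transition state. As drawn, the carbon-nitrogen bond to the donating nitrogen rises to a double bond, C10-C1 rises to a double bond, and C1-O9 drops to a single bond. One product, `[H]/N=C\N`, is common to the two channels. The fork lies in the other product: channel 2 gives `N/[CH:10]=[CH:1]\[OH:9]`, with the amino group on C10 and the hydroxyl group on C1 on the same side of the new double bond, and channel 1 gives `N/C=C/O`, with the two groups on opposite sides.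

The forecaster reasoned that this difference in arrangement would be present at the saddle point too. In channel 2 it pictured the amino group on C10 beside O9, where one of its hydrogens could point toward an oxygen expected to carry partial negative character. The forecaster thought that this contact would stabilise the cyclic transition state. For channel 1 it expected no such contact. The forecaster judged that the stabilising contact should weigh more than any relief gained by turning the amino group away, and it expected that channel 2 would have the lower barrier.

On conventions, the level is B3LYP-D3/TZVP in the gas phase and the energies are given in electronic energy, unless something else is named; a barrier is counted from the reactant as the data set optimised it on its own. The energies are the RGD1 data set's own, at B3LYP-D3/TZVP; the set assigned each saddle point to its reaction with a trained classifier and reports no path followed from any of them at a DFT level; bond orders and charges are ours, at B3LYP-D3(BJ)/def2-SVP on the data set's geometries. As to the two barriers, the blind forecast that channel 2 would have the lower barrier does not hold: the barrier in electronic energy at B3LYP-D3/TZVP in the gas phase (above the reactant as the data set optimised it on its own) on channel 1, 25.0 kcal/mol, and that on channel 2, 25.6 kcal/mol, are about the same. In terms of the gap, the barrier in electronic energy at B3LYP-D3/TZVP in the gas phase (above the reactant as the data set optimised it on its own) of channel 2 and that of channel 1 lie 0.6 kcal/mol apart, which counts as about the same. On the ranking itself, channel 1 and channel 2 lie too close to name a winner.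

What sets the two saddle points apart is then a matter of geometry and of bond orders. The optimised saddle point of the second channel has 1.70 Å for O9-H8 and 1.05 Å for N8-H8 and 2.56 Å for C11-C10 at the transition state of channel 2. That of the first channel has 1.47 Å for O9-H4 and 1.12 Å for N4-H4 and 2.57 Å for C11-C10 at the transition state of channel 1. For the breaking carbon-carbon bond, C11-C10 at the transition state of channel 1, 2.57 Å, and that bond at the transition state of channel 2, 2.56 Å, are about the same.

For how far the bonds have changed, by bond order is meant the Wiberg bond order in the IAO basis, at B3LYP-D3(BJ)/def2-SVP on the data set's geometries. In channel 2, at the transition state of channel 2, C11-C10 is further along than O9-H8, and at the transition state of channel 2, N8-H8 is less advanced than C11-C10. In channel 1, at the transition state of channel 1, O9-H4 is less advanced than C11-C10, and at the transition state of channel 1, N4-H4 is less advanced than C11-C10. For the two bonds to the transferred hydrogen of this channel, N4-H4 and O9-H4 are about equally far along at the transition state of channel 1.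

Averaged over the three bonds, the mean share of their change in bond order that the three forming and breaking bonds have made at the transition state of channel 1, 46%, is larger than that at the transition state of channel 2, 36%. On position, the transition state of channel 2 is early, while the transition state of channel 1 is central. As to how evenly the changes are spread, the synchronicity at the transition state of channel 1, 0.62, is larger than that at the transition state of channel 2, 0.45.

The product sides remain. For the two fragment pairs, the reaction energy in electronic energy at B3LYP-D3/TZVP in the gas phase (between the molecules of the two sides, each as the data set optimised it on its own) on channel 1, 20.6 kcal/mol, is higher than that on channel 2, 18.0 kcal/mol.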